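The question: what is meant by the barrier of the step below, and which numbers can stand for it?

In `C[C:4]([CH:9]=[CH2:2])=[CH2:7]`, C4 carries a methyl group and is bonded to C9 and to the methylene end C7, while C9 is bonded to the methylene end C2. In `C[C:5](C=O)=[CH2:1]`, C5 carries a methyl group and a formyl group and is double-bonded to the methylene end C1. The reaction as drawn is `C[C:4]([CH:9]=[CH2:2])=[CH2:7].C[C:5](C=O)=[CH2:1]>>C[C:4]1=[CH:9][CH2:2][C@@:5](C)(C=O)[CH2:1][CH2:7]1`. As drawn, from left to right, this step is a Diels-Alder reaction. Two bonds form, C2-C5 and C7-C1, and a six-membered ring closes. C2-C9, C4-C7 and C5-C1 each drop to a single bond, and C9-C4 rises to a double bond. The saddle point of this step is the exo one.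

How high does it stand? From which starting point is it counted? How far does the number move with the level of theory, and how far with a continuum solvent?

A convention comes first: here the level is ωB97M-V/def2-TZVP//B3LYP-D3(BJ)/def2-SVP in the gas phase, energies are told in electronic energy and a barrier is measured from the separated molecules, save where something else is named. The calculation gives the step a barrier of 20.6 kcal/mol at ωB97M-V/def2-TZVP//B3LYP-D3(BJ)/def2-SVP in the gas phase, in electronic energy, above the separated molecules.

The count can also start elsewhere. The two partners form a complex at the reactant end of the path, and from that minimum the step has a barrier of 18.6 kcal/mol at ωB97M-V/def2-TZVP//B3LYP-D3(BJ)/def2-SVP in the gas phase, in electronic energy, above the complex of the two partners. And at the level of the geometries themselves? The barrier in electronic energy at B3LYP-D3(BJ)/def2-SVP in the gas phase counted from the complex of the two partners and that counted from the separated molecules lie 0.7 kcal/mol apart, which counts as about the same. One caution: in a basis of this size each partner borrows the other's basis functions once the two are close, which lowers the complex and the transition state by a few kcal/mol against the separated molecules (basis-set superposition).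

Now the level of theory, with the structures held as they are. Keeping the structures of the saddle point and of the minima on both sides as B3LYP-D3(BJ)/def2-SVP gave them, the barrier in electronic energy above the separated molecules in the gas phase is 12.9 kcal/mol at B3LYP-D3(BJ)/def2-SVP, 19.6 kcal/mol at M06-2X/def2-TZVP, 16.9 kcal/mol at ωB97X-D/def2-SVP and 20.6 kcal/mol at ωB97M-V/def2-TZVP. Taken one at a time, with B3LYP-D3(BJ)/def2-SVP as the reference, M06-2X/def2-TZVP//B3LYP-D3(BJ)/def2-SVP gives a barrier, counted from the separated molecules, that is 6.7 kcal/mol higher, in electronic energy in the gas phase. Likewise, with B3LYP-D3(BJ)/def2-SVP as the reference, ωB97X-D/def2-SVP//B3LYP-D3(BJ)/def2-SVP gives a barrier, counted from the separated molecules, that is 4.0 kcal/mol higher, in electronic energy in the gas phase.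

Last come the continuum solvents. Going from the gas phase to a conductor-like polarizable continuum model of acetonitrile at B3LYP-D3(BJ)/def2-SVP, in electronic energy, moves the barrier, counted from the separated molecules, by 0.3 kcal/mol: the two values count as about the same, and going from the gas phase to the SMD (solvation model based on density) continuum model of acetonitrile at B3LYP-D3(BJ)/def2-SVP, in electronic energy, moves the barrier, counted from the separated molecules, by 0.5 kcal/mol: the two values count as about the same. Likewise, going from the gas phase to a conductor-like polarizable continuum model of toluene at B3LYP-D3(BJ)/def2-SVP, in electronic energy, moves the barrier, counted from the separated molecules, by 0.1 kcal/mol: the two values count as about the same, and going from the gas phase to the SMD (solvation model based on density) continuum model of toluene at B3LYP-D3(BJ)/def2-SVP, in electronic energy, moves the barrier, counted from the separated molecules, by 0.2 kcal/mol: the two values count as about the same.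

Where does the step lead? The step has a -40.3 kcal/mol reaction energy at ωB97M-V/def2-TZVP//B3LYP-D3(BJ)/def2-SVP in the gas phase, in electronic energy, between the minima at the two ends of the path. The path has a -37.6 kcal/mol reaction energy at B3LYP-D3(BJ)/def2-SVP in the gas phase, in electronic energy, between the minima at the two ends of the path.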